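`CC[C:4](C(=O)OC)=[N+:5]=[N-:6].N#CC[C:1]#[CH:9]`

Two bonds have to be made, C4-C9 and N6-C1, and I write the step down to read them off: `CC[C:4](C(=O)OC)=[N+:5]=[N-:6].N#CC[C:1]#[CH:9]>>CC[C@:4]1(C(=O)OC)[N:5]=[N:6][C:1](CC#N)=[CH:9]1`. C4 carries the ethyl group and the ester group and is joined to N5. N6 is the end nitrogen. C1 carries the methylene that bears the cyano group, and C9 is the alkyne carbon with the hydrogen. The step drawn here, read from left to right, is a 1,3-dipolar cycloaddition of a diazo compound to an alkyne.

No pair of atoms loses its bond altogether. C4-N5 drops to a single bond. C9-C1 is a triple bond on the left and a double bond on the right. The product holds a ring of five atoms: C4, N5, N6, C1 and C9.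

Now I pin down the structures. The saddle point and the minima on both sides were optimised at B3LYP-D3(BJ)/def2-SVP, in the gas phase. Every other level I use is a single point on those geometries. At the saddle point the reacting atoms form a ring of five atoms, and the ester carbonyl group is s-trans to the C4-N5 bond.

So I have my questions. How high is the barrier at each level? What is the reaction energy at each? How far does each barrier differ from the one at the geometry's own level?

Energies are given in electronic energy at B3LYP-D3(BJ)/def2-SVP in the gas phase and a barrier is counted from the separated molecules, unless something else is named. I start at the geometry's own level, where the calculation has an 11.7 kcal/mol barrier at B3LYP-D3(BJ)/def2-SVP in the gas phase, in electronic energy, above the separated molecules. The first single point gives an 18.0 kcal/mol barrier at B3LYP/6-31G(d)//B3LYP-D3(BJ)/def2-SVP in the gas phase, in electronic energy, above the separated molecules. The second gives a 19.2 kcal/mol barrier at B3LYP/def2-SVP//B3LYP-D3(BJ)/def2-SVP in the gas phase, in electronic energy, above the separated molecules. The third brings a 15.2 kcal/mol barrier at M06-2X/6-311+G(d,p)//B3LYP-D3(BJ)/def2-SVP in the gas phase, in electronic energy, above the separated molecules.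

Now the reaction energies, in the same order. I begin with a -49.1 kcal/mol reaction energy at B3LYP-D3(BJ)/def2-SVP in the gas phase, in electronic energy, between the separate, relaxed molecules of the two sides. The first single point has a -44.4 kcal/mol reaction energy at B3LYP/6-31G(d)//B3LYP-D3(BJ)/def2-SVP in the gas phase, in electronic energy, between the separate, relaxed molecules of the two sides. The second has a -41.4 kcal/mol reaction energy at B3LYP/def2-SVP//B3LYP-D3(BJ)/def2-SVP in the gas phase, in electronic energy, between the separate, relaxed molecules of the two sides. The third has a -49.6 kcal/mol reaction energy at M06-2X/6-311+G(d,p)//B3LYP-D3(BJ)/def2-SVP in the gas phase, in electronic energy, between the separate, relaxed molecules of the two sides.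

Last, I set each barrier against the geometry's own level. For the first single point, with B3LYP-D3(BJ)/def2-SVP as the reference, B3LYP/6-31G(d)//B3LYP-D3(BJ)/def2-SVP gives a barrier, counted from the separated molecules, that is 6.3 kcal/mol higher, in electronic energy in the gas phase. For the second, with B3LYP-D3(BJ)/def2-SVP as the reference, B3LYP/def2-SVP//B3LYP-D3(BJ)/def2-SVP gives a barrier, counted from the separated molecules, that is 7.5 kcal/mol higher, in electronic energy in the gas phase. And for the third, with B3LYP-D3(BJ)/def2-SVP as the reference, M06-2X/6-311+G(d,p)//B3LYP-D3(BJ)/def2-SVP gives a barrier, counted from the separated molecules, that is 3.5 kcal/mol higher, in electronic energy in the gas phase.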